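How high is the barrier for this step on palladium? The drawing: `[Pd+:3]<-1<-2([c:4]3cc4[nH]c(C(=O)OCC)c(/C=N/c5ccccc5)c4cc3)(<-[P:1](CC[P:6]2(C(C)C)C(C)C)(C(C)C)C(C)C)<-[CH2:2]=[CH2:5]1>>[Pd+:3]<-12<-3(<-[P:1](C(C)C)(CC[P:6]3(C(C)C)C(C)C)C(C)C)<-[c:4]3([cH]1cc1c([nH]c(c1/C=N/c1ccccc1)C(OCC)=O)c3)[CH2:2][CH2:5]2`. The step is the shift of an aryl carbon from cationic palladium to a bound alkene. Pd3 holds an indole through C4 and ethene through C2 and C5, and the indole carries an ethyl ester and an imine with a phenyl group. Both geometries and energies come from OrbMol v2 (a neural network potential). An arrow in the drawing marks a ligand atom that lends electrons to the metal, and arrows from neighbouring carbons stand for one side-on hold. The ligands of Pd3 at the start include bis(diisopropylphosphino)ethane, and the system is a cation with one charge, taken without a counterion. This is one step of the cycle, from a complex treated as formed. In the drawing C4-C2 forms while Pd3-C2 breaks and Pd3-C4 loosens. At the start C4 stands across Pd3 from P1, at the end C5 from P6; rearranged forms were not examined. The alkene starts near the plane of the other ligands, so no turn from an upright form is in the barrier. At the end the ring that moved is held side-on by Pd3, through C4 and a neighbouring carbon, drawn as two arrows.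

The forecaster saw the drawing, the kind of step, the method and a note on the starting form, and no number. The forecaster began from the cationic metal, which it took to polarise the alkene and hold it loosely. It judged that P1, a strong donor, had already weakened the Pd3-C4 bond. It reasoned that the pi system of the aryl ring could reach C2 while C4 stayed on the metal, giving a saddle with little strain. It took the ester and the imine to be distant acceptors that only slightly slowed the shift of an electron-rich ring. It held that the rigid, crowded diphosphine pushed the aryl and the alkene together, and on that ground it settled on a moderate barrier. For the end it weighed the new carbon-carbon and metal-alkyl bonds against the lost metal-aryl and alkene pi bonds, and it counted the side-on arene contact as recovering only part of the lost coordination. At the saddle it pictured C4 still bridged, with the bond to the metal stretched only modestly.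

OrbMol v2 approximates ωB97M-V/def2-TZVPD; a small network trained at this level on like steps corrected its electronic energies. Pd3-P6 is 2.28 Å at the start, 2.32 Å in the transition state and 2.39 Å at the end. Numbers mean gas-phase electronic energy, counted from the starting minimum, where nothing else is named. The step takes a climb of 8.3 kcal/mol in electronic energy to the saddle point, and it carries a barrier of 8.9 kcal/mol in free energy (298 K, one atmosphere, low modes treated after Grimme). The path began from a single starting conformer. The forecast of 15.0 kcal/mol for the barrier in electronic energy ended up 6.7 kcal/mol too high. The correction enters the electronic energy only, and the thermal terms are the potential's own. The step ends 23.3 kcal/mol below its start in electronic energy, and in free energy at 298 K the end lies at -22.1 kcal/mol against the start. On end minus start in electronic energy the forecaster gave -17.0 kcal/mol, which is 6.3 kcal/mol too high. The end faces a return barrier of 31.6 kcal/mol in electronic energy.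

At the saddle point Pd3-C2 stands at 2.29 Å; it is 2.34 Å at the start and 2.75 Å at the end. At the saddle point C5-C2 reads 1.42 Å; it is 1.36 Å at the start and 1.53 Å at the end. Pd3-C5 is 2.12 Å at the saddle and 2.07 Å at the end. At the saddle point Pd3-P1 is 2.29 Å; it is 2.36 Å at the start and 2.23 Å at the end. C4-C2 passes from 2.72 Å at the start to 2.05 Å at the saddle point and to 1.52 Å at the end. For C4-C2 at the saddle the forecast stood at 2.02 Å, 0.03 Å too short. Pd3-C4 is 2.06 Å at the start and 2.14 Å at the saddle. The guess of 2.13 Å for Pd3-C4 at the saddle proved 0.01 Å too short.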